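In `CC(=O)[N-:5][N+:9](C)=[CH2:6].C[C:1]#[CH:2]>>CC(=O)[N:5]1[N:9](C)[CH2:6][CH:2]=[C:1]1C`, the bonds to be made are C6-C2 and N5-C1, and no pair of bonded atoms comes apart. The step drawn here, read from left to right, is a 1,3-dipolar cycloaddition of an azomethine imine to an alkyne. The azomethine imine `[CH2:6]=[N+:9](C)[N-:5]C(C)=O` is a neutral molecule with two formal charges: N5 is negative and carries an acetyl group, while N9 is positive, carries a methyl group and is double-bonded to the methylene carbon C6. The alkyne `[CH:2]#[C:1]C` is propyne, with a triple bond between the terminal carbon C2 and the internal carbon C1, which bears a methyl group. At the reacting carbons, C6 carries two hydrogens, C2 one and C1 none. The product `CC(=O)[N:5]1[C:1](C)=[CH:2][CH2:6][N:9]1C` is a neutral five-membered ring of two nitrogens and three carbons. The new bond C6-C2 links the methylene end of the azomethine imine to the terminal alkyne carbon, and the new bond N5-C1 links the negative nitrogen to the methyl-bearing alkyne carbon. C6-N9 drops to a single bond, and the formal charges on N5 and N9 are gone. The triple bond C2-C1 becomes the double bond of the ring. A reaction energy is the difference between the separate, relaxed molecules of the two sides; one set of geometries, optimised at B3LYP-D3(BJ)/def2-SVP, serves both levels; the comparison is of electronic energies in the gas phase. For this step the calculation gives a reaction energy of -64.1 kcal/mol at B3LYP-D3(BJ)/def2-SVP and of -62.7 kcal/mol at ωB97M-V/def2-TZVP; the shift is +1.4 kcal/mol. Over 137 counted steps of this class, the shift has a median of +1.7 kcal/mol, eight of ten from +0.7 kcal/mol to +2.8 kcal/mol; among those counted, this step lies inside that span. On a further step of the class, the reaction energy at ωB97M-V/def2-TZVP is estimated as the one at B3LYP-D3(BJ)/def2-SVP plus 1.7 kcal/mol, usually to within 1.1 kcal/mol, as far as that span reaches from the median; that margin is on the change of level alone. Worked on this step, -64.1 kcal/mol plus 1.7 kcal/mol makes -62.4 kcal/mol; the calculation at ωB97M-V/def2-TZVP has -62.7 kcal/mol; 0.3 kcal/mol apart, inside the margin.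

How often such an estimate holds was counted on some computed cases of the class; for further cases it may hold less often.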